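The structures as drawn set the terms of this case: `Fc1c(F)c(F)c([N:2]=[N+:8]=[N-:5])c(F)c1F.C[C:3](C=O)=[CH2:6]>>C[C@@:3]1(C=O)[N:5]=[N:8][N:2](c2c(F)c(F)c(F)c(F)c2F)[CH2:6]1`. As drawn, from left to right, this step is a 1,3-dipolar cycloaddition of an azide to an alkene. Partner A is `[N-:5]=[N+:8]=[N:2]c1c(F)c(F)c(F)c(F)c1F`, which bears N2, N5 and N8, and partner B is `[CH2:6]=[C:3](C)C=O`, which bears C3 and C6. On partner A, N2 carries a benzene ring with five fluorine atoms, N8 is the central nitrogen and N5 the terminal one. On partner B, C3 carries a methyl group and an aldehyde group, whereas C6 is a bare methylene end. The drawing calls for two new bonds, N2-C6 and N5-C3, so a ring of five atoms closes through N2, N8, N5, C3 and C6. C6-C3 drops to a single bond, and N2-N8 drops to a single bond. Each new bond joins a nitrogen to a carbon, and the two carbons differ: one holds two substituents and the other holds none.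

The drawing leaves these questions open. How long are the new bonds at the saddle point? Which partner gives electrons there? What does it cost to bend each partner into shape, and how high is the barrier?

The optimised saddle point has N2-C6 at 2.07 Å and N5-C3 at 2.24 Å at the transition state. For comparison, the same bonds stand at an N2-C6 distance of 1.47 Å at the product end of the path and an N5-C3 distance of 1.50 Å. By bond order is meant the Wiberg bond order in the IAO basis, by charge the IAO charge, at B3LYP-D3(BJ)/def2-SVP. How far has each new bond come on that measure? N2-C6 has made 38% of its change in bond order at the transition state, and N5-C3 has made 31% of its change in bond order. The bonds that the partners brought along show an N2-N8 bond order of 1.36, a C6-C3 bond order of 1.46 and an N5-N8 bond order of 2.14. Where on the path does this place the saddle point? The saddle point is early, and the path runs in one stage. The calculation assigns it a synchronicity of 0.90 at the transition state.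

Now the electrons. Partner B has given up 0.03 e of charge at the transition state, and partner A has taken up 0.03 e of charge at the transition state. Between the frontier orbitals lie a gap of 5.1 eV from the HOMO of partner A to the LUMO of partner B at B3LYP-D3(BJ)/def2-SVP and a gap of 5.3 eV from the HOMO of partner B to the LUMO of partner A at B3LYP-D3(BJ)/def2-SVP.

The setting, unless another is named: electronic energy, ωB97X-D/def2-TZVP//B3LYP-D3(BJ)/def2-SVP, the gas phase, with a barrier measured from the separated molecules. How high is the climb? With the saddle point and the minima on both sides kept as optimised at B3LYP-D3(BJ)/def2-SVP, the barrier in electronic energy above the separated molecules in the gas phase comes to 12.1 kcal/mol at B3LYP-D3(BJ)/def2-SVP, 17.5 kcal/mol at M06-2X/6-311+G(d,p), 15.8 kcal/mol at M06-2X/6-31G(d), 18.4 kcal/mol at ωB97M-V/def2-TZVP and 20.7 kcal/mol at ωB97X-D/def2-TZVP. How is it shared between the partners? The 19.6 kcal/mol of electronic energy to distort partner A, the 9.6 kcal/mol of electronic energy to distort partner B and the electronic interaction energy of -17.1 kcal/mol between them add up to the barrier of 12.1 kcal/mol in electronic energy above the separated molecules at B3LYP-D3(BJ)/def2-SVP in the gas phase. Where does the step end? It closes with a -23.4 kcal/mol reaction energy at ωB97X-D/def2-TZVP//B3LYP-D3(BJ)/def2-SVP in the gas phase, in electronic energy, between the separate, relaxed molecules of the two sides.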